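`N#CC[C@H:6]1[CH:8]=[CH:1][CH2:3][S@:2](=O)[O:7]1`

The labels C3-S2 and C6-O7 mark the two bonds that have to break in `N#CC[C@H:6]1[CH:8]=[CH:1][CH2:3][S@:2](=O)[O:7]1>>N#CC/[CH:6]=[CH:8]\[CH:1]=[CH2:3].O=[S:2]=[O:7]`. The step drawn here, read from left to right, is a retro-hetero-Diels-Alder loss of sulfur dioxide from a sultine to a diene. The reactant is a six-membered ring of C6, C8, C1, C3, S2 and O7, with a double bond between C8 and C1. C6 carries one hydrogen and a cyanomethyl group, and its ring partners are O7 and C8. C3 is a methylene group between C1 and S2. S2 carries an exocyclic oxygen beside its ring bonds to C3 and O7. The drawing specifies the configuration at both C6 and S2, and these two stereocentres are gone in the products. Two molecules stand on the product side. In the first, C3-C1 rises to a double bond, C8-C6 rises to a double bond and C1-C8 drops to a single bond; these four carbons make up an open-chain diene, with C3 as a methylene end and the cyanomethyl group on C6. The drawing places the cyanomethyl group and C1 on the same side of the C8-C6 double bond. In the second, O7-S2 rises to a double bond, and S2 leaves with O7 and its exocyclic oxygen as sulfur dioxide. Both levels are run on one set of geometries, from B3LYP-D3(BJ)/def2-SVP; electronic energies in the gas phase are used throughout; by reaction energy is meant the difference between the separate, relaxed molecules of the two sides. This step's reaction energy reads 13.3 kcal/mol at M06-2X/def2-TZVP and 11.3 kcal/mol at ωB97M-V/def2-TZVP; the shift is -2.0 kcal/mol. In this class, with 326 steps counted, the median shift is -2.0 kcal/mol, with eight of ten between -2.5 kcal/mol and -1.1 kcal/mol; among those counted, this step lies inside that span. For a further step of this class, the class's rule gives its reaction energy at ωB97M-V/def2-TZVP as the one at M06-2X/def2-TZVP less 2.0 kcal/mol; the margin is 0.9 kcal/mol, that span's farthest reach from its median; it is the shift's spread that the margin measures: how near either level comes to the true value is another matter. On this step 13.3 kcal/mol less 2.0 kcal/mol gives 11.3 kcal/mol, which is the value computed at ωB97M-V/def2-TZVP to the tenth.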